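Start with the groups at the reacting atoms, and read them off the reaction as drawn: `C=CC[N+:9](=[CH2:8])[O-:3].c1ccc([C:4]#[CH:5])nc1>>C=CC[N:9]1[CH2:8][C:4](c2ccccn2)=[CH:5][O:3]1`. As drawn, from left to right, this step is a 1,3-dipolar cycloaddition of a nitrone to an alkyne.

Take the left-hand molecule, `C=CC[N+:9](=[CH2:8])[O-:3]`. What sits on N9? Three things: a double bond to the methylene carbon C8, a single bond to O3, and an allyl group. You also see a formal plus charge on N9 and a formal minus charge on O3. C8 carries two hydrogens beside its bond to N9, and O3 has no further substituent. The allyl group is attached to N9 through its methylene carbon, and its own carbon-carbon double bond stands one carbon away from N9.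

Now the partner, `c1ccc([C:4]#[CH:5])nc1`. Its triple bond joins C4 and C5. C5 is the terminal carbon and bears one hydrogen. C4 bears a pyridine ring, attached through the ring carbon next to the ring nitrogen.

Which bonds have to change? Two bonds form: C8-C4 and O3-C5. You can see the orientation in the labels: the methylene end of the nitrone bonds to the alkyne carbon that holds the pyridine ring, and the oxygen bonds to the terminal carbon. C8-N9 drops to a single bond, and C4-C5 drops to a double bond.

What is new in the product, `C=CC[N:9]1[CH2:8][C:4](c2ccccn2)=[CH:5][O:3]1`? A five-membered ring of N9, C8, C4, C5 and O3, whose one double bond lies between C4 and C5. The formal charges are gone, N9 is a neutral nitrogen bearing the allyl group, C4 bears the pyridine ring, and C5 bears its hydrogen.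

Gas phase, electronic energies, barriers from the separated molecules; the geometries come from B3LYP-D3(BJ)/def2-SVP. This step's barrier is 4.8 kcal/mol at B3LYP-D3(BJ)/def2-SVP and 10.0 kcal/mol at B3LYP-D3(BJ)/def2-TZVP: it moves by +5.2 kcal/mol. Among the 194 steps of its class computed alike the median move is +4.6 kcal/mol; between +3.8 kcal/mol and +5.4 kcal/mol lie eight of ten: this step lies inside that span. What to allow for on a next step of this class computed alike: 0.8 kcal/mol around the barrier at B3LYP-D3(BJ)/def2-SVP with the class's median added, as in eight of ten or more of these steps. Held against this step: the sum, 9.4 kcal/mol, lies 0.6 kcal/mol from the barrier at B3LYP-D3(BJ)/def2-TZVP, 10.0 kcal/mol: inside the allowance.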